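Note to self on the ring closure of `[H]/[N:9]=[N:6]/C(=O)[C:5](C(C)=O)=[CH2:8]` to `C/C([O-])=[C:5]1\C(=O)[N:6]=[NH+:9][CH2:8]1`. What the forecaster could see: the two drawn structures, the list of bonds that change, and the method to be used. What it could not see: any energy, any length, any bond order from the calculation itself.

Reading the drawing: the chain goes from the methylene carbon C8 to C5, on to a carbonyl carbon, then to N6 and out to N9, which carries the hydrogen. C5 also bears the acetyl group. The C8-N9 bond forms, so a five-membered ring closes. In the product as drawn, N9 has a formal positive charge and the acetyl oxygen a formal negative one.

Now the forecast. The forecaster reasoned that the lone pair on N9 would be a poor donor, because it thought the neighbouring carbonyl group would deplete it. It expected the charge-separated product to lie well above the neutral starting material, since no solvent would be there to steady the charges. From that the forecaster concluded that the saddle point should look like the product, with the ring largely made and the new bond already fairly short. It also expected a cost for bending the conjugated chain so that N9 could reach C8. The forecaster judged that the spread of the negative charge over the acetyl group and the ring carbonyl would soften this somewhat. Weighing these, it expected a demanding climb and a late saddle point.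

On to the calculation, geometry to begin with. The optimised saddle point has the reacting atoms in a ring of five, it carries a single imaginary frequency of 427i cm-1, and the path runs in one stage. It shows a C8-N9 distance of 2.01 Å at the transition state, against a C8-N9 distance of 1.46 Å at the product end of the path. For this length, the blind forecast of 1.92 Å for C8-N9 at the transition state came out 0.09 Å too short, which counts as a hit.

How far along are the bonds? A convention beforehand: bond orders are Wiberg bond orders in the IAO basis and charges are IAO charges, at B3LYP-D3(BJ)/def2-SVP. The saddle point has a bond order of 0.41 for C8-N9 at the transition state, a bond order of 1.90 for N6-N9 and a bond order of 1.39 for C5-C8. On the progress scale, C8-N9 has covered 42% of the way to its product bond order. The charges go beside that: the calculation finds -0.23 e on N9 at the reactant end of the path and -0.13 e on N9 at the transition state. For the carbon partner it is -0.19 e on C8 at the reactant end of the path and -0.13 e on C8 at the transition state. Regarding where the saddle point sits on the path, the blind forecast that the transition state would be late does not hold: the saddle point is central.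

Energies come at the end, and the convention is: energies are given in electronic energy at ωB97M-V/def2-TZVP//B3LYP-D3(BJ)/def2-SVP in the gas phase, unless something else is named, and a barrier is counted from the minimum at the reactant end of the path. The two ends of the path are separated by a 0.3 kcal/mol reaction energy in electronic energy between the minima at the two ends of the path at ωB97M-V/def2-TZVP//B3LYP-D3(BJ)/def2-SVP in the gas phase. At this level and between these minima, the product lies lower than in the forecast, which put it well above the starting material. Across the three methods, the barrier in electronic energy above the minimum at the reactant end of the path in the gas phase, always with the saddle point and the minima on both sides as optimised at B3LYP-D3(BJ)/def2-SVP, comes to 18.2 kcal/mol at B3LYP-D3(BJ)/def2-SVP, 22.5 kcal/mol at M06-2X/def2-TZVP and 23.0 kcal/mol at ωB97M-V/def2-TZVP. The blind forecast of 29.0 kcal/mol for the barrier in electronic energy above the minimum at the reactant end of the path at ωB97M-V/def2-TZVP//B3LYP-D3(BJ)/def2-SVP in the gas phase came out 6.0 kcal/mol too high.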